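Which bonds have to be made and broken in `CCC[C:7]#[N+:1][CH-:6]/[CH:2]=[CH:8]/C>>CCC[C:7]1=[N:1][CH:6]=[CH:2][C@H:8]1C`? The step drawn here, read from left to right, is a 1,5-electrocyclisation of a C-vinyl nitrile ylide. The one bond to make is C7-C8, and no bond between two atoms is lost outright. In the reactant, an open-chain ylide, N1 bears the formal positive charge and C6 the formal negative charge, with one hydrogen on C6. C7 is triply bonded to N1 and carries a propyl group. C8 is doubly bonded to C2 and carries a methyl group and one hydrogen. The product is an uncharged five-membered ring of four carbons and one nitrogen, closed by C7-C8. In it, C7-N1 drops to a double bond, C2-C8 drops to a single bond, and C6-C2 rises to a double bond. Both formal charges are gone. C8 is now a stereocentre, with its configuration drawn, bonded to C7, C2, the methyl carbon and its hydrogen. The energies are electronic, in the gas phase; each reaction energy is taken between the reactant and the product, each at its lowest located minimum; both levels are run on one set of geometries, from B3LYP-D3(BJ)/def2-SVP. From B3LYP-D3(BJ)/def2-SVP to ωB97M-V/def2-TZVP this step's reaction energy goes from -38.3 kcal/mol to -48.0 kcal/mol, a shift of -9.7 kcal/mol. In this class, with 145 steps counted, the median shift is -8.9 kcal/mol, with eight of ten between -9.8 kcal/mol and -7.4 kcal/mol; this step is among those counted and lies inside that span. For a further step in this class, take 8.9 kcal/mol off the value at B3LYP-D3(BJ)/def2-SVP, and the result estimates that step's reaction energy at ωB97M-V/def2-TZVP, with a margin of 1.5 kcal/mol, that span's farthest reach from its median; what the margin covers is the shift's spread among the counted steps, not the error of either level. On this step: -38.3 kcal/mol less 8.9 kcal/mol gives -47.2 kcal/mol, against -48.0 kcal/mol at ωB97M-V/def2-TZVP; the two values lie 0.8 kcal/mol apart, inside the margin; taken over unchanged, the value at B3LYP-D3(BJ)/def2-SVP would lie 9.7 kcal/mol from the one at ωB97M-V/def2-TZVP.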